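The fluoro member is drawn as `O=[C:6]=[CH:1]F.FC(F)(F)[CH:3]=[O:7]>>O=[C:6]1[C@@H:1](F)[C@H:3](C(F)(F)F)[O:7]1`, the methyl member as `C[CH:1]=[C:6]=O.FC(F)(F)[CH:3]=[O:7]>>C[C@@H:1]1[C:6](=O)[O:7][C@H:3]1C(F)(F)F`. The pair shown is made of two reactions of a single class: from left to right as drawn, a [2+2] cycloaddition of a ketene with a carbonyl compound to a beta-lactone each time. The single change between the two structures is the group on C1: a fluorine atom in the fluoro member, a methyl group in the methyl member. The left-hand side of each reaction holds two separate molecules. In the ketene, C1 is doubly bonded to C6, and C6 is doubly bonded to an unlabelled oxygen atom. In the carbonyl compound, C3 carries a hydrogen atom and a trifluoromethyl group and is doubly bonded to O7. The right-hand side holds a single molecule, a beta-lactone with a four-membered ring. That ring runs through C1, C3, O7 and C6 and back to C1. Two bonds are new on the right-hand side: C1-C3 forms between the two molecules of the left-hand side, and C6-O7 forms between them as well, closing the ring. Two double bonds are gone: C1-C6 drops to a single bond, and C3-O7 drops to a single bond. On the left-hand side the changed group stands on C1, one end of the carbon-carbon double bond of the ketene; on the right-hand side it stands on C1 as a ring atom bonded to C3 and C6. On each side it is attached directly to an atom whose bonds change.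

Right-hand side less left-hand side, taken between the separate, relaxed molecules of the two sides: that is either member's reaction energy; the same structures, those optimised in the gas phase, are used in both media; the level B3LYP-D3(BJ)/def2-SVP and electronic energy are common to the four reaction energies; reaction energies are ranked with their signs, the more negative being the lower, and not ranked at 1.0 kcal/mol or less apart. The reaction energies in the gas phase are -49.0 kcal/mol (the fluoro member) and -40.9 kcal/mol (the methyl member), so that the fluoro member lies 8.1 kcal/mol lower. In a conductor-like polarizable continuum model of acetonitrile, -49.3 kcal/mol is computed as the reaction energy of the fluoro member, -42.0 kcal/mol as that of the methyl member; the two differ by 7.3 kcal/mol, with the fluoro member the lower. Run the methyl member's reaction forwards and the fluoro member's backwards, on paper: the energy of that exchange is the methyl member's reaction energy less the fluoro member's. On going from the gas phase to the conductor-like model of acetonitrile the reaction energy of the fluoro member shifts by -0.3 kcal/mol, the one of the methyl member by -1.1 kcal/mol; that takes the difference from +8.1 kcal/mol to +7.3 kcal/mol: a change of 0.8 kcal/mol. From 357 reactions of this class 461 pairs were formed and counted: a reaction energy shifts by 0.5 kcal/mol in the median, a difference by 0.3 kcal/mol (sizes only); eight in ten differences change by 0.8 kcal/mol at most; a lower member is named in the gas phase in 393 pairs; in the conductor-like model of acetonitrile that member stays lower in 383, gives way in none, and the call is too close in 10; this pair is part of that count. Looking ahead to the next pair of this class, the difference in the gas phase is kept as the estimate in the conductor-like model of acetonitrile, with 0.8 kcal/mol either way covering eight cases out of ten; of the 393 ranked pairs the ranking survives in 383; for a single reaction energy the median shift is 0.5 kcal/mol, above the difference's 0.3 kcal/mol yet under two times that; what is measured is the change of medium, not the error of the continuum model. For this pair the rule is off by 0.8 kcal/mol, a miss within the 0.8 kcal/mol that covers eight pairs in ten; in the gas phase as in the conductor-like model of acetonitrile, the lower reaction energy belongs to the fluoro member.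

How often such an estimate holds was counted on some computed cases of the class; for further cases it may hold less often.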